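Notes for later, on one step: start at the reactant end of the path, where no bond has started to change yet. The step as drawn, with its atoms labelled: `COC(=O)c1ccc([C@H:6]2[CH2:1][CH:3]=[N:2]2)cc1>>COC(=O)c1ccc(/[CH:6]=[N:2]/[CH:3]=[CH2:1])cc1`. As drawn, from left to right, this step is a four-electron ring opening of a 1-azetine.

The left side is one molecule built on a four-membered ring of three carbons and one nitrogen. Walk around that ring: C6 is bonded to C1 and to N2, C1 is bonded to C3, and C3 is bonded to N2 by the one double bond in the ring. Now what each ring atom carries. C1 is a methylene group, with two hydrogens. C3 carries one hydrogen. N2 carries no hydrogen and no substituent, and has its two ring bonds. C6 carries one hydrogen and a benzene ring, and it is the one stereocentre as drawn. That benzene ring has two substituents in para positions: C6 on one carbon and a methyl ester group on the carbon opposite. So the aryl group stands directly on C6, and the ester group stands on that aryl group, away from the ring atoms themselves.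

The right side is one open chain, `[CH2:1]=[CH:3]/[N:2]=[CH:6]/c1ccc(C(=O)OC)cc1`. Read from the aryl group, it runs C6, N2, C3, C1, with a double bond at each end of the chain and a single bond in the middle.

Now the bookkeeping between the two sides. One bond breaks: C1-C6 is lost, and that opens the ring. C1-C3 rises to a double bond. N2-C6 rises to a double bond. C3-N2 drops to a single bond. Counted on the drawing, the pair of electrons from C1-C6 goes to the new double bond C1-C3, and the pi pair of C3-N2 goes to N2-C6. That makes two pairs, which is the four electrons of the class name. No hydrogen changes its atom: C1 has two on both sides, and C3 and C6 have one each. C1 ends as a terminal methylene group, and C6 ends as a carbon of a double bond, with its stereocentre gone. The aryl group with its ester stays on C6 from one end of the path to the other.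

A bond's progress is the share made of its change in Wiberg bond order from end to end of the path; the energies, electronic, in the gas phase, at B3LYP-D3(BJ)/def2-SVP, count from the minimum at the reactant end of the path. The step has a barrier of 26.2 kcal/mol and a reaction energy of -13.0 kcal/mol. The saddle point has C1-C6 at 2.10 Å (bond order 0.57). At the saddle point the breaking bond has come 44% of its way; its class, 284 steps computed alike, has a median of 46%, with eight of ten from 44% to 50%: this step lies at the lower edge of that span, within a point of its end. Up to a reaction energy of -6.2 kcal/mol, their median, these steps make up the more downhill half, with saddle points at a median of 45%; the other half at 47%: in this class the bonds have come less far at the saddle points of the more downhill steps; this step is of the more downhill half. Three classes, computed alike and ordered by their median reaction energies, each with that median and, behind it, the median of how far the bonds have come at its saddle points: 118 steps of the kind a 1,3-dipolar cycloaddition of a nitrile oxide to an alkyne: -76.2 kcal/mol, 18%; 299 steps of the kind a 1,3-dipolar cycloaddition of a sulfine (a thiocarbonyl oxide) to an alkene: -30.6 kcal/mol, 37%; this step's own class, 284 steps: -6.2 kcal/mol, 46%. In this step's class the bonds have come within 4 points of the class's median in eight of ten or more of the steps: so much to allow for on a next step of the class; less far the more downhill that next step is. At the more reliable ωB97M-V/def2-TZVP the median reaction energy for the 1,3-dipolar cycloaddition of a sulfine to an alkene would be about -27 kcal/mol in place of -30.6 kcal/mol.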